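I begin with what the forecaster had in front of it: the structures, the bonds that change, the level and the medium. It saw no number of the calculation. I read the same drawing, so I start there.

The step as drawn is `Fc1c(F)c(F)c([C:3]#[C:8][CH2:6][O:1][CH:9]=[CH2:7])c(F)c1F>>Fc1c(F)c(F)c([C:3]([CH2:7][CH:9]=[O:1])=[C:8]=[CH2:6])c(F)c1F`

As drawn, from left to right, this step is a propargyl Claisen-type [3,3]-sigmatropic rearrangement to an allene.

I go along the left side atom by atom. C3 carries the pentafluorophenyl ring and is triple-bonded to C8. C8 is joined to the methylene carbon C6. C6 is joined to O1. O1 is joined to C9, and C9 is double-bonded to the terminal carbon C7. Now the right side. C7 is joined to C3, so C7-C3 forms. C6 has lost its oxygen, so O1-C6 breaks. C9-O1 rises to a double bond, and that makes the aldehyde. C7-C9 drops to a single bond. C8-C3 is drawn triple on the left and double on the right. C6-C8 rises to a double bond, and C3, C8 and C6 end up as the allene. The ring stays on C3 throughout. That settles the drawing.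

Next I retell the forecaster's reasoning. The forecaster pictured the propargyl side as the cation-like partner. It pictured the enol ether oxygen side as the one carrying negative charge. The forecaster reasoned that the ring on C3 should disfavour positive character on the propargyl side. That would raise the barrier above the one expected for the unsubstituted ether. A further small cost should come from C3 itself. The conjugation between ring and alkyne would be partly lost as C3 bends away from linear. The forecaster guessed one definite figure for the barrier on those grounds.

Then the distances. The alkyne partner should be stiffer than an allyl partner. The forecaster inferred that the forming C7-C3 distance would stay longer than in a simple allylic case. It guessed a definite distance for the breaking O1-C6 as well.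

Then the position of the saddle point. The forecaster judged the aldehyde and the allene to be strongly bonded. It concluded that the step would release energy and that this should keep the transition state from being late. The forecaster expected a transition state roughly midway, neither clearly early nor clearly late.

Now the calculation, one item at a time. The path has a single stage. The reacting atoms form a ring of six atoms at the transition state: C7, C3, C8, C6, O1 and C9, in that order around. This saddle point has a single imaginary frequency of 523i cm-1.

I take the new bond now. The path ends with C7-C3 at 1.53 Å at the product end of the path. The optimised structure of the saddle point has C7-C3 at 2.22 Å at the transition state. The forecast of 2.25 Å for C7-C3 is 0.03 Å longer than the calculated value and counts as a hit.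

Next comes the bond that breaks. The path starts with O1-C6 at 1.42 Å at the reactant end of the path. The saddle point then has O1-C6 at 1.82 Å at the transition state. The forecast of 1.95 Å for O1-C6 is 0.13 Å longer than the calculated value and counts as a hit.

How do these two bonds share the motion over the saddle? C7-C3 makes up 41% of the stretching of the two forming and breaking bonds in the imaginary mode. O1-C6 makes up 59% of the stretching of the two forming and breaking bonds in the imaginary mode.

Now I need energies. Unless the sentence names something else, read every energy as enthalpy at B3LYP-D3(BJ)/def2-TZVP on geometries from B3LYP-D3(BJ)/def2-SVP in the gas phase and every barrier as measured from the reactant at its lowest located minimum. How high is the climb? Keeping the structures of the saddle point and of the minima on both sides as B3LYP-D3(BJ)/def2-SVP gave them, the barrier in enthalpy above the reactant at its lowest located minimum in the gas phase is 26.6 kcal/mol at B3LYP-D3(BJ)/def2-SVP, 31.5 kcal/mol at M06-2X/6-311+G(d,p), 32.9 kcal/mol at M06-2X/def2-TZVP, 31.0 kcal/mol at ωB97X-D/6-311+G(d,p) and 25.6 kcal/mol at B3LYP-D3(BJ)/def2-TZVP. The blind forecast of 31.0 kcal/mol for the barrier in enthalpy above the reactant at its lowest located minimum at B3LYP-D3(BJ)/def2-TZVP//B3LYP-D3(BJ)/def2-SVP in the gas phase lies 5.4 kcal/mol over the calculated value.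

I turn to the other end of the path. The step comes out with a -21.1 kcal/mol reaction energy at B3LYP-D3(BJ)/def2-TZVP//B3LYP-D3(BJ)/def2-SVP in the gas phase, in enthalpy, between the reactant and the product, each at its lowest located minimum.

One check on the medium comes next. The barrier, counted from the reactant at its lowest located minimum, moves by 0.1 kcal/mol on the way from the gas phase into the SMD (solvation model based on density) continuum model of acetonitrile, at B3LYP-D3(BJ)/def2-SVP, in electronic energy: the two values count as about the same. The barrier, counted from the reactant at its lowest located minimum, moves by 0.0 kcal/mol on the way from the gas phase into the SMD (solvation model based on density) continuum model of toluene, at B3LYP-D3(BJ)/def2-SVP, in electronic energy: the two values count as about the same.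

One question remains: where on the path does the transition state stand? The charges are IAO charges and the bond orders are of Wiberg's kind, in the IAO basis, at B3LYP-D3(BJ)/def2-SVP. The two drawn changes appear as C7-C3 with a bond order of 0.32 at the transition state and O1-C6 with a bond order of 0.50. Around the ring I find C9-O1 with a bond order of 1.37 and C6-C8 with a bond order of 1.39. Beside them stand C7-C9 with a bond order of 1.51 and C8-C3 with a bond order of 2.32. C7-C3 has made 33% of its change in bond order. O1-C6 has made 47% of its change in bond order. The two forming and breaking bonds have made 40% of their change in bond order on average, with a synchronicity of 0.82 at the transition state. The blind forecast that the transition state would be central holds: the transition state is central.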